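Which bonds, by atom label, have to be made and broken in `CC(C)(C)[C:1]#[N+:6][CH2-:7].C1CC1[C:2]#[CH:5]>>CC(C)(C)[C:1]1=[N:6][CH2:7][C:2](C2CC2)=[CH:5]1`, and what sits at the reacting atoms?

The step drawn here, read from left to right, is a 1,3-dipolar cycloaddition of a nitrile ylide to an alkyne.

C1-C5 and C7-C2 are the two bonds that form, and no bond breaks. C5-C2 drops from a triple to a double bond. Two molecules stand on the left. The nitrile ylide `[CH2-:7][N+:6]#[C:1]C(C)(C)C` has C1 joined to N6 by a triple bond and N6 joined to C7 by a single bond. As drawn, N6 bears a positive formal charge and C7, a methylene end with two hydrogens, bears a negative one. C1 carries a tert-butyl group. The alkyne `[CH:5]#[C:2]C1CC1` is terminal: C5 carries one hydrogen and C2 carries a cyclopropyl group. One molecule stands on the right, `CC(C)(C)[C:1]1=[N:6][CH2:7][C:2](C2CC2)=[CH:5]1`, a five-membered ring of four carbon atoms and one nitrogen atom, with no formal charges. Around this ring the atoms run C1, N6, C7, C2, C5, and C5 closes back onto C1. The triple bond between C1 and N6 on the left is a double bond here, and C7 is a ring methylene.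

Both levels are run on one set of geometries, from B3LYP-D3(BJ)/def2-SVP; all energies are electronic energies in the gas phase; each reaction energy is taken between the separate, relaxed molecules of the two sides. At M06-2X/def2-TZVP this step's reaction energy is -91.7 kcal/mol; at ωB97M-V/def2-TZVP it is -96.7 kcal/mol, a shift of -5.0 kcal/mol. In this class, with 296 steps counted, the median shift is -4.8 kcal/mol, with eight of ten between -5.7 kcal/mol and -4.2 kcal/mol; this step, one of those counted, lies inside that span. For a further step of this class, the estimate of the reaction energy at ωB97M-V/def2-TZVP is the value at M06-2X/def2-TZVP less 4.8 kcal/mol; the margin is 0.9 kcal/mol, that span's farthest reach from its median; what the margin covers is the shift's spread among the counted steps, not the error of either level. For this step the rule yields -91.7 kcal/mol less 4.8 kcal/mol, that is -96.5 kcal/mol; the value computed at ωB97M-V/def2-TZVP is -96.7 kcal/mol; the difference, 0.2 kcal/mol, is inside the margin.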